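Student: Which bonds have to be made and broken in `CC(=O)/[CH:3]=[N+:7](\C)[CH2-:8].CO/[CH:6]=[CH:9]/C>>CO[C@H:6]1[C@H:3](C(C)=O)[N:7](C)[CH2:8][C@@H:9]1C`, and how high is the barrier of that step?

Tutor: C3-C6 and C8-C9 have to be made, and C6-C9 drops to a single bond. The step drawn here, read from left to right, is a 1,3-dipolar cycloaddition of an azomethine ylide to an alkene. The dipole is a chain of three atoms, C3, N7 and C8. Its middle atom, N7, carries a formal positive charge, a methyl group, a double bond to C3 and a single bond to C8. C3 bears one hydrogen and an acetyl group, attached through the carbonyl carbon. C8 is a methylene end with a formal negative charge. The alkene has two substituted carbons: C6 bears one hydrogen and a methoxy group, attached through its oxygen, while C9 bears one hydrogen and a methyl group. The acetyl-bearing end of the dipole meets the methoxy-bearing carbon, and the methylene end meets the methyl-bearing carbon. New in the product is a five-membered ring of N7, C3, C6, C9 and C8, in which the nitrogen is neutral and has three single bonds. C3, C6 and C9 are stereocentres as drawn.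

Both barriers count from the separated molecules, at B3LYP-D3(BJ)/def2-SVP, with geometries and harmonic frequencies of that level, as ideal gases at 298.15 K and 1 atm each; in this class two molecules meet at the saddle point. The path computed for this step runs through the endo saddle point. Endo and exo go by the alkene's methyl group here, and not by its ether group. A Gibbs free energy of activation adds to the electronic barrier the changes in zero-point energy, thermal enthalpy and, times minus the temperature, entropy. In free energy the barrier of this step reads 18.4 kcal/mol, in electronic energy 4.0 kcal/mol: they differ by the correction, +14.4 kcal/mol. The entropy term alone comes to +13.5 kcal/mol: at the saddle point two molecules move as one unit, and free motion has turned into vibration. Counted over 170 of the class's steps, the correction has a median of +14.3 kcal/mol; the middle four fifths reach from +13.3 kcal/mol to +15.2 kcal/mol; the step told here lies inside that range. A margin of 1.0 kcal/mol around the electronic barrier plus 14.3 kcal/mol took in at least four in five of these steps: keep it for a further step. Applied here the rule yields 18.3 kcal/mol, the calculation 18.4 kcal/mol; that leaves 0.1 kcal/mol, which is inside the margin.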